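Which groups sit on the reacting atoms? Each reactant is a ring of six atoms with an ester link and one carbon-carbon double bond. The two differ in a single group: the acetoxy member is `CC(=O)O[C:9]1=[C:2](C)[CH2:7][O:8][C:6](=O)[CH2:4]1` and the trimethylsilyl member is `C[Si](C)(C)[C:9]1=[C:2](C)[CH2:7][O:8][C:6](=O)[CH2:4]1`. The varied group stands on C9, and a methyl group stands on C2. Is C9 itself involved? As drawn, C4-C6 and C7-O8 break and carbon dioxide leaves. C4-C9 rises to a double bond, C2-C7 rises to a double bond, C6-O8 rises to a double bond and C9-C2 drops to a single bond. So the varied group sits on a reacting atom, and C4-C6 starts at the neighbouring atom C4.

What should a group on C9 do to the barrier? The forecaster reasoned that carbon dioxide is a poor, electron-deficient partner. It reasoned that a diene fragment richer in electrons should lower the barrier. The forecaster expected the acetoxy oxygen to act as a net pi donor at C9. It expected the trimethylsilyl group to be roughly neutral there. Conjugation in the acetoxy reactant should cancel part of the gain, the forecaster reasoned. The forecaster concluded that the acetoxy member should have the lower barrier, and it guessed a size for the gap.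

How high are the two barriers? Unless something else is named, an energy here is an electronic energy at ωB97M-V/def2-TZVP on geometries from B3LYP-D3(BJ)/def2-SVP in the gas phase, and a barrier is counted from the reactant at its lowest located minimum. The blind forecast that the acetoxy member would have the lower barrier holds: the barrier in electronic energy above the reactant at its lowest located minimum at ωB97M-V/def2-TZVP//B3LYP-D3(BJ)/def2-SVP in the gas phase for the acetoxy member, 44.5 kcal/mol, is lower than that for the trimethylsilyl member, 46.6 kcal/mol. On the gap, the blind forecast of 1.5 kcal/mol for the gap by which the acetoxy member would lie below the other, both barriers taken in electronic energy above the reactant at its lowest located minimum at ωB97M-V/def2-TZVP//B3LYP-D3(BJ)/def2-SVP in the gas phase, came out 0.6 kcal/mol too small, which counts as a hit. Set side by side, the barrier in electronic energy above the reactant at its lowest located minimum at ωB97M-V/def2-TZVP//B3LYP-D3(BJ)/def2-SVP in the gas phase of the trimethylsilyl member lies 2.1 kcal/mol above that of the acetoxy member.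

What has to be known about each transition state? The bond orders are of Wiberg's kind, in the IAO basis and the charges are IAO charges, at B3LYP-D3(BJ)/def2-SVP. The bonds to inspect are the two that break, C4-C6 beside the varied group and C7-O8 across the ring. The question for each member is how these two stand against each other. C7-O8 is further along than C4-C6 at the transition state of the acetoxy member, and at the transition state of the trimethylsilyl member, C7-O8 is further along than C4-C6. Where on the path does each saddle point stand? The transition state is central in both members. And the broader measures of the reacting atoms? The two members are about the same in the mean share of their change in bond order that the two breaking bonds have made, the charge on C7, the charge on O8, the charge on C6 and the synchronicity, all at the transition state.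

Where does the step end? Both members give carbon dioxide and a substituted diene. The reaction energy in electronic energy between the separate, relaxed molecules of the two sides at ωB97M-V/def2-TZVP//B3LYP-D3(BJ)/def2-SVP in the gas phase for the acetoxy member, 2.9 kcal/mol, and that for the trimethylsilyl member, 3.8 kcal/mol, are about the same. One further reading of the two barriers remains. The barrier in electronic energy above the reactant at its lowest located minimum at B3LYP-D3(BJ)/def2-SVP in the gas phase for the acetoxy member, 39.4 kcal/mol, and that for the trimethylsilyl member, 40.3 kcal/mol, are about the same.

What remains to inspect is the atom beside the varied group. At C4, the charge on C4 at the transition state of the trimethylsilyl member, -0.30 e, is more positive than that at the transition state of the acetoxy member, -0.34 e. Does the charge on C4 go along with the barrier in this pair?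

In this pair the lower barrier in electronic energy above the reactant at its lowest located minimum at ωB97M-V/def2-TZVP//B3LYP-D3(BJ)/def2-SVP in the gas phase goes with the more negative charge on C4 at the transition state.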